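The whole change is drawn in one line: `C/[C:6](=[N:8]\C1CC1)[N-:5][N+:1]#[C:7]c1ccc([N+](=O)[O-])cc1>>C[c:6]1[n:8](C2CC2)[c:7](-c2ccc([N+](=O)[O-])cc2)[n:1][n:5]1`. Start with what surrounds the atoms that will meet. C7 sits at the end of the chain and carries a nitrophenyl ring. It is triply bonded to N1, which has a formal positive charge. Next along the chain comes N5, with a formal negative charge, and then C6, which carries a methyl group. C6 is doubly bonded to N8, and N8 carries a cyclopropyl group.

What has to change between the two drawings? C7-N8 forms. N5-C6 rises to a double bond, N1-C7 drops to a double bond, and C6-N8 drops to a single bond. The product is drawn with a five-membered ring, with the nitrophenyl ring, the methyl group and the cyclopropyl group as its substituents.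

The step drawn here, read from left to right, is a ring closure of an N-imidoyl nitrile imine to a 4H-1,2,4-triazole.

How high is the saddle point on the way to that ring, and what exactly does the word barrier stand for here? A number needs a convention behind it: energies are given in electronic energy at ωB97M-V/def2-TZVP//B3LYP-D3(BJ)/def2-SVP in the gas phase and a barrier is counted from the reactant at its lowest located minimum, unless something else is named. On that footing, the calculation arrives at a 4.1 kcal/mol barrier in electronic energy above the reactant at its lowest located minimum at ωB97M-V/def2-TZVP//B3LYP-D3(BJ)/def2-SVP in the gas phase.

From where else can the count begin? The minimum at the reactant end of the path is a starting point of its own, and from there the step has a 4.1 kcal/mol barrier in electronic energy above the minimum at the reactant end of the path at ωB97M-V/def2-TZVP//B3LYP-D3(BJ)/def2-SVP in the gas phase.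

What do other levels of theory give for this one saddle point? On the geometries optimised at B3LYP-D3(BJ)/def2-SVP, the saddle point's and those of the minima on both sides, the barrier in electronic energy above the reactant at its lowest located minimum in the gas phase comes to 4.9 kcal/mol at B3LYP-D3(BJ)/def2-SVP, 4.9 kcal/mol at B3LYP-D3(BJ)/def2-TZVP, 6.8 kcal/mol at M06-2X/def2-TZVP, 5.3 kcal/mol at PBE0-D3(BJ)/def2-SVP and 4.1 kcal/mol at ωB97M-V/def2-TZVP.

How does each of these compare with the level used for the geometries? The first comparison stays within one family of methods: from B3LYP-D3(BJ)/def2-SVP to B3LYP-D3(BJ)/def2-TZVP//B3LYP-D3(BJ)/def2-SVP the barrier, counted from the reactant at its lowest located minimum, moves by 0.0 kcal/mol: the two values count as about the same; both barriers are in electronic energy in the gas phase. For the next one, with B3LYP-D3(BJ)/def2-SVP as the reference, M06-2X/def2-TZVP//B3LYP-D3(BJ)/def2-SVP gives a barrier, counted from the reactant at its lowest located minimum, that is 1.9 kcal/mol higher, in electronic energy in the gas phase. In the third comparison, with B3LYP-D3(BJ)/def2-SVP as the reference, PBE0-D3(BJ)/def2-SVP//B3LYP-D3(BJ)/def2-SVP moves the barrier, counted from the reactant at its lowest located minimum, by no more than 0.4 kcal/mol, in electronic energy in the gas phase: the two values count as about the same.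

What becomes of the barrier once a continuum surrounds the molecule? The first pair of cases concerns one solvent: at B3LYP-D3(BJ)/def2-SVP, in electronic energy, a conductor-like polarizable continuum model of acetonitrile in place of the gas phase moves the barrier, counted from the reactant at its lowest located minimum, by 0.1 kcal/mol: the two values count as about the same, and at B3LYP-D3(BJ)/def2-SVP, in electronic energy, the SMD (solvation model based on density) continuum model of acetonitrile in place of the gas phase moves the barrier, counted from the reactant at its lowest located minimum, by 0.4 kcal/mol: the two values count as about the same. The second pair concerns another: at B3LYP-D3(BJ)/def2-SVP, in electronic energy, a conductor-like polarizable continuum model of toluene in place of the gas phase moves the barrier, counted from the reactant at its lowest located minimum, by 0.1 kcal/mol: the two values count as about the same, and at B3LYP-D3(BJ)/def2-SVP, in electronic energy, the SMD (solvation model based on density) continuum model of toluene in place of the gas phase moves the barrier, counted from the reactant at its lowest located minimum, by 0.7 kcal/mol: the two values count as about the same.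

Where does the step lead? It ends at the closed ring, `Cc1nnc(-c2ccc([N+](=O)[O-])cc2)n1C1CC1`. The step has a reaction energy of -46.7 kcal/mol in electronic energy between the minima at the two ends of the path at B3LYP-D3(BJ)/def2-SVP in the gas phase. The closure also has a reaction energy of -57.3 kcal/mol in electronic energy between the minima at the two ends of the path at ωB97M-V/def2-TZVP//B3LYP-D3(BJ)/def2-SVP in the gas phase.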